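The ring in which the bonds change holds six reacting atoms at the saddle point of this step: `FC(F)(F)[C:6]([CH:1]=[CH2:5])=[CH2:2].FC[CH:3]=[O:7]>>FC[C@H:3]1[CH2:5][CH:1]=[C:6](C(F)(F)F)[CH2:2][O:7]1`. Going round that ring, the atoms are C5, C3, O7, C2, C6 and C1, and the shape of the transition state is endo. As drawn, from left to right, this step is a hetero-Diels-Alder reaction of a diene with a heterodienophile.

What do the two partners bring to the ring? In `[CH2:5]=[CH:1][C:6](=[CH2:2])C(F)(F)F`, C2 and C5 are the methylene ends, C1 and C6 are the inner carbons, and the trifluoromethyl group stands on C6. In `[O:7]=[CH:3]CF`, C3 carries the fluoromethyl group and is doubly bonded to O7.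

Which bonds have to change on the way to `FC[C@H:3]1[CH2:5][CH:1]=[C:6](C(F)(F)F)[CH2:2][O:7]1`? Two bonds form: C5-C3 joins the end of the diene to the carbonyl carbon, and C2-O7 closes the ring through oxygen. C3-O7 drops to a single bond, and so do C5-C1 and C6-C2. C1-C6 rises to a double bond, which the product keeps next to the trifluoromethyl group.

How high is the saddle point of this change? Its geometry and the minima on both sides were optimised at B3LYP-D3(BJ)/def2-SVP, and every other level here is a single point on those geometries. The setting, unless another is named: electronic energy, B3LYP-D3(BJ)/def2-SVP, the gas phase, with a barrier measured from the separated molecules. The calculation gives a 13.9 kcal/mol barrier in electronic energy above the separated molecules at B3LYP-D3(BJ)/def2-SVP in the gas phase.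

What do the single points give for that barrier? A change of basis set comes next, with a 13.4 kcal/mol barrier in electronic energy above the separated molecules at B3LYP-D3(BJ)/6-31G(d)//B3LYP-D3(BJ)/def2-SVP in the gas phase. Two levels with other functionals remain. The first of these yields a 20.6 kcal/mol barrier in electronic energy above the separated molecules at ωB97M-V/def2-TZVP//B3LYP-D3(BJ)/def2-SVP in the gas phase. The second brings a 20.4 kcal/mol barrier in electronic energy above the separated molecules at ωB97X-D/6-311+G(d,p)//B3LYP-D3(BJ)/def2-SVP in the gas phase.

Now the energy between the two ends of the path: how much separates the two sides of the step? The level of the geometry has a reaction energy of -32.8 kcal/mol in electronic energy between the separate, relaxed molecules of the two sides at B3LYP-D3(BJ)/def2-SVP in the gas phase. The change of basis set comes to a reaction energy of -32.4 kcal/mol in electronic energy between the separate, relaxed molecules of the two sides at B3LYP-D3(BJ)/6-31G(d)//B3LYP-D3(BJ)/def2-SVP in the gas phase. Of the two remaining levels, one yields a reaction energy of -32.2 kcal/mol in electronic energy between the separate, relaxed molecules of the two sides at ωB97M-V/def2-TZVP//B3LYP-D3(BJ)/def2-SVP in the gas phase. The other brings a reaction energy of -32.2 kcal/mol in electronic energy between the separate, relaxed molecules of the two sides at ωB97X-D/6-311+G(d,p)//B3LYP-D3(BJ)/def2-SVP in the gas phase.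

How far does each barrier stand from the one at the level of the geometry? Taking the levels in the order used so far, with B3LYP-D3(BJ)/def2-SVP as the reference, B3LYP-D3(BJ)/6-31G(d)//B3LYP-D3(BJ)/def2-SVP moves the barrier, counted from the separated molecules, by no more than 0.5 kcal/mol, in electronic energy in the gas phase: the two values count as about the same. Next, with B3LYP-D3(BJ)/def2-SVP as the reference, ωB97M-V/def2-TZVP//B3LYP-D3(BJ)/def2-SVP gives a barrier, counted from the separated molecules, that is 6.7 kcal/mol higher, in electronic energy in the gas phase. For the remaining level, with B3LYP-D3(BJ)/def2-SVP as the reference, ωB97X-D/6-311+G(d,p)//B3LYP-D3(BJ)/def2-SVP gives a barrier, counted from the separated molecules, that is 6.5 kcal/mol higher, in electronic energy in the gas phase.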